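`[H]/[O+]=[C-:1]\[NH:6][CH:4]=C`

The ring in which the bonds change has three atoms at the saddle point, C1, N6 and C4, and the step in question is `[H]/[O+]=[C-:1]\[NH:6][CH:4]=C>>[H]/[N:6]=[C:1](/O)[CH:4]=C`.

What do the drawings settle by themselves? On the left, C1 carries the oxygen and N6, with a formal minus charge on C1 and a formal plus charge on the oxygen. N6 also carries C4, the inner carbon of the vinyl group. On the right, C1 carries the oxygen, N6 and C4, and the formal charges are gone. So the vinyl group has moved from nitrogen to carbon. C1-C4 forms, C4-N6 breaks, C1-N6 rises to a double bond, and the bond from C1 to the oxygen drops to a single bond, all in the same step.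

The drawings leave the cost open, and a barrier is always a barrier at some level. So a careful reader first asks where the structures come from. The saddle point and the minima on both sides were optimised at B3LYP-D3(BJ)/def2-SVP. The levels B3LYP/def2-SVP and ωB97M-V/def2-TZVP are single points on those geometries. What does going to each of these do to the barrier? How high is the barrier at each level? And how large is the reaction energy?

What follows is electronic energy at B3LYP-D3(BJ)/def2-SVP in the gas phase wherever nothing else is named, with each barrier counted from the minimum at the reactant end of the path.

What does the dispersion term do here? At B3LYP-D3(BJ)/def2-SVP, in electronic energy, the D3(BJ) dispersion term moves the barrier, counted from the minimum at the reactant end of the path, by 0.2 kcal/mol, which counts as about the same. What does the single point at ωB97M-V/def2-TZVP do to the barrier? Set against B3LYP-D3(BJ)/def2-SVP, ωB97M-V/def2-TZVP//B3LYP-D3(BJ)/def2-SVP lowers the barrier, counted from the minimum at the reactant end of the path, by 1.1 kcal/mol, both in electronic energy in the gas phase.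

A shift is only a difference, and the next thing to know is the barrier itself. What is its height at each level? With the saddle point and the minima on both sides kept as optimised at B3LYP-D3(BJ)/def2-SVP, the barrier in electronic energy above the minimum at the reactant end of the path in the gas phase comes to 53.1 kcal/mol at B3LYP-D3(BJ)/def2-SVP, 53.0 kcal/mol at B3LYP/def2-SVP and 52.0 kcal/mol at ωB97M-V/def2-TZVP.

One question remains, and it concerns the two ends of the path. How far apart in energy do they lie? The calculation has a -39.0 kcal/mol reaction energy in electronic energy between the minima at the two ends of the path at B3LYP-D3(BJ)/def2-SVP in the gas phase. Beside that stands a -38.8 kcal/mol reaction energy in electronic energy between the minima at the two ends of the path at B3LYP/def2-SVP//B3LYP-D3(BJ)/def2-SVP in the gas phase. The last figure is a -39.4 kcal/mol reaction energy in electronic energy between the minima at the two ends of the path at ωB97M-V/def2-TZVP//B3LYP-D3(BJ)/def2-SVP in the gas phase.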